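`CC(C)(c1ccoc1)[C:4]#[CH:8].C[BH:5]C>>CC(C)(c1ccoc1)[C:4](=[CH2:8])[B:5](C)C`

`CC(C)(c1ccco1)[C:4]#[CH:8].C[BH:5]C>>CC(C)(c1ccco1)[C:4](=[CH2:8])[B:5](C)C`

The two reactions shown share their class: either one, taken from left to right as drawn, is a hydroboration of an alkyne by a free monomeric borane, boron and hydrogen adding to one side over four centres.

The single change between the two members is the ring carbon through which the furan ring is attached: in the 3-furyl member that carbon is separated from the ring oxygen by one ring carbon, and in the 2-furyl member it is bonded directly to the ring oxygen. In each member the left-hand side holds two separate molecules. One is a terminal alkyne, with C4 triple-bonded to C8, and the other is a borane in which B5 carries H5 and two methyl groups. The right-hand side holds one molecule, an alkene with B5 on C4 and the former H5 on C8, where C8 now carries two hydrogens. For both members the right-hand side has two bonds that the left-hand side lacks, C4-B5 and C8-H5. B5-H5 is gone, and C4-C8, a triple bond on the left, is a double bond on the right. The furyl group lies off the atoms whose bonds change: on both sides of each reaction its attached ring carbon is bonded to a carbon bearing two methyl groups, and that carbon is bonded to C4.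

The four numbers rest on the structures optimised at B3LYP-D3(BJ)/def2-SVP, on which the harmonic frequencies are computed at the same level; for both members the reaction energy is taken between the separate, relaxed molecules of the two sides, right-hand side less left-hand side; the level B3LYP-D3(BJ)/def2-SVP and the gas phase are common to the four reaction energies; lower means further towards the negative; at 1.0 kcal/mol or less apart, two reaction energies are too close to call; the conditions behind a free energy are an ideal gas at 1 atm for each molecule, and 298.15 K; a product that is one molecule has less free motion than the two reactants had, and only the free energy counts that loss of entropy. In electronic energy the reaction energy of the 3-furyl member is -50.8 kcal/mol and that of the 2-furyl member -51.7 kcal/mol: too close to call, the difference being 0.9 kcal/mol. In free energy the 3-furyl member shows a reaction energy of -33.8 kcal/mol, the 2-furyl member one of -35.1 kcal/mol; the two differ by 1.3 kcal/mol, with the 2-furyl member the lower. Subtracting the 3-furyl member's reaction energy from the 2-furyl member's gives the energy of a formal exchange: the 2-furyl member's reaction forwards, the 3-furyl member's backwards. As the kind of energy changes, the 3-furyl member's reaction energy shifts by +17.0 kcal/mol, the 2-furyl member's by +16.6 kcal/mol: the difference goes from -0.9 kcal/mol to -1.3 kcal/mol, a change of 0.4 kcal/mol. The count for this class covers 75 pairs built from 50 reactions: by size, reaction energies shift by 15.7 kcal/mol in the median and differences change by 0.5 kcal/mol; eight in ten differences change by no more than 0.8 kcal/mol; 50 pairs can be ranked in electronic energy, and in free energy the ranking is unchanged in 47, reversed in none and lost, as too close, in 3; this pair was itself counted. In the case of one more pair from this class, estimate the difference in free energy by the one in electronic energy; eight times out of ten the two lie within 0.8 kcal/mol; of the 50 ranked pairs the ranking survives in 47; one reaction energy alone shifts by 15.7 kcal/mol in the median, at least double the 0.5 kcal/mol of a difference; what is measured is the change of the kind of energy, not the error of the harmonic treatment. This pair: a change of 0.4 kcal/mol in the difference, within the 0.8 kcal/mol that covers eight pairs in ten; in electronic energy no lower member can be named, while in free energy the 2-furyl member lies lower.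

How often such an estimate holds was counted on some computed cases of the class; for further cases it may hold less often.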